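Let us put the hydrogen member on the board and look at what sits where: `[CH:4]#[N+:2][S-:5].O=C/[CH:6]=[CH:3]/c1ccco1>>O=C[C@H:6]1[CH:4]=[N:2][S:5][C@@H:3]1c1ccco1`. On the left we have the nitrile sulfide `[CH:4]#[N+:2][S-:5]`, a chain of three atoms, with C4 at one end, N2 in the middle and S5 at the other end. As drawn, N2 bears the plus charge and S5 the minus charge. The partner is the enal `O=C/[CH:6]=[CH:3]/c1ccco1`. Its double bond runs from C6 to C3, C6 carries the formyl group and C3 carries the furan ring.

What happens to these atoms is the same in all four members. Two bonds form in one step, C4-C6 and S5-C3. C6-C3 drops to a single bond, and C4-N2 is drawn triple on the left and double on the right. The product, `O=C[C@H]1C=NS[C@@H]1c1ccco1`, holds a five-membered ring with one nitrogen and one sulfur in it.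

So what differs? Only the group on C4, and that group stands directly on an atom that makes a new bond. In the hydrogen member C4 bears a plain hydrogen atom. In the other three a carbon sits on C4, and we can sort them by what that carbon carries. The methyl member, with `C[C:4]#[N+:2][S-:5]`, has three hydrogens there. The difluoromethyl member, with `FC(F)[C:4]#[N+:2][S-:5]`, has two fluorines on that carbon. The cyanomethyl member, with `N#CC[C:4]#[N+:2][S-:5]`, has its cyano group one carbon removed from C4.

What would anyone predict from these drawings alone? The forecaster reasoned that the conjugated formyl group would leave the enal poor in electrons, and that the main interaction would be donation from the filled orbital of the nitrile sulfide into the empty orbital of the enal. The forecaster expected that a group taking density away from the nitrile sulfide would weaken this donation and raise the barrier. The forecaster expected that added size at C4 would raise the barrier too, because C6 would already carry the formyl group. The forecaster judged that the hydrogen member would have the lowest barrier, with no penalty in size and no inductive pull. The forecaster thought that the methyl group would help a little by donating but would add size beside the forming C4-C6 bond, and that this would put the methyl member slightly above hydrogen. The forecaster argued that the cyanomethyl group would pull electrons through its cyano group and would come next in line. The forecaster expected that the difluoromethyl member would have the highest barrier, with two fluorines on the carbon attached to C4 giving the strongest inductive pull of the set.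

Let us fix one convention before we write any energy down: unless something else is named, an energy here is an electronic energy at ωB97M-V/def2-TZVP on geometries from B3LYP-D3(BJ)/def2-SVP in the gas phase, and a barrier is counted from the separated molecules.

Now the barriers themselves. The blind forecast that the barriers would rise in the order the hydrogen member, the methyl member, the cyanomethyl member and the difluoromethyl member does not hold: in rising order of the barrier in electronic energy above the separated molecules at ωB97M-V/def2-TZVP//B3LYP-D3(BJ)/def2-SVP in the gas phase: the cyanomethyl member, 1.5 kcal/mol; the difluoromethyl member, 3.5 kcal/mol; the methyl member, 5.3 kcal/mol; the hydrogen member, 6.9 kcal/mol. Across the series we are looking at a range of 5.4 kcal/mol between the lowest and the highest value of the barrier in electronic energy above the separated molecules at ωB97M-V/def2-TZVP//B3LYP-D3(BJ)/def2-SVP in the gas phase in the series. We can write a second column beside this one, and it opens with a barrier for the hydrogen member of 2.2 kcal/mol in electronic energy above the separated molecules at B3LYP-D3(BJ)/def2-SVP in the gas phase and a barrier for the methyl member of 0.4 kcal/mol in electronic energy above the separated molecules at B3LYP-D3(BJ)/def2-SVP in the gas phase. Under those go a barrier for the difluoromethyl member of -1.9 kcal/mol in electronic energy above the separated molecules at B3LYP-D3(BJ)/def2-SVP in the gas phase and a barrier for the cyanomethyl member of -4.2 kcal/mol in electronic energy above the separated molecules at B3LYP-D3(BJ)/def2-SVP in the gas phase. That column spans a range of 6.4 kcal/mol between the lowest and the highest value of the barrier in electronic energy above the separated molecules at B3LYP-D3(BJ)/def2-SVP in the gas phase in the series.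

Now the reaction energies. In rising order of the reaction energy in electronic energy between the separate, relaxed molecules of the two sides at ωB97M-V/def2-TZVP//B3LYP-D3(BJ)/def2-SVP in the gas phase: the difluoromethyl member, -52.8 kcal/mol; the cyanomethyl member, -50.8 kcal/mol; the hydrogen member, -44.7 kcal/mol; the methyl member, -41.4 kcal/mol. Does the reaction energy go along with the barrier here?

Among the four members, in four of the six pairs that differ in both, the lower barrier in electronic energy above the separated molecules at ωB97M-V/def2-TZVP//B3LYP-D3(BJ)/def2-SVP in the gas phase goes with the lower reaction energy between the separate, relaxed molecules of the two sides, in the other two with the higher: the two do not go one way together.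

For the transition state we need one more convention: charges are IAO charges and bond orders are Wiberg bond orders in the IAO basis, at B3LYP-D3(BJ)/def2-SVP. We begin with where it lies on the path: the transition state is early in all four members. The saddle points carry lengths of 2.15 Å for C4-C6 and 2.88 Å for S5-C3 at the transition state of the hydrogen member and lengths of 2.14 Å for C4-C6 and 2.87 Å for S5-C3 at the transition state of the difluoromethyl member. Beside them we write lengths of 2.16 Å for C4-C6 and 2.69 Å for S5-C3 at the transition state of the methyl member and lengths of 2.16 Å for C4-C6 and 2.84 Å for S5-C3 at the transition state of the cyanomethyl member. And the S5-C3 distance at the transition state, does it go along with the barrier?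

Among the four members, in two of the four pairs that differ in both, the lower barrier in electronic energy above the separated molecules at ωB97M-V/def2-TZVP//B3LYP-D3(BJ)/def2-SVP in the gas phase goes with the shorter S5-C3 distance at the transition state, in the other two with the longer: the two do not go one way together; in two further pairs the barrier differs though that distance does not.

Now the charge on the atom that carries the varied group. In rising order of the charge on C4 at the transition state: the hydrogen member, -0.02 e; the difluoromethyl member, 0.08 e; the cyanomethyl member, 0.13 e; the methyl member, 0.16 e. The reacting atoms of the enal and the sulfur carry -0.21 e on C6 at the transition state of the hydrogen member, -0.12 e on C3 and 0.01 e on S5. For comparison we add -0.22 e on C6 at the transition state of the cyanomethyl member, -0.11 e on C3 and 0.02 e on S5. Does the charge on C4 at the transition state go along with the barrier?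

Among the four members, in four of the six pairs that differ in both, the lower barrier in electronic energy above the separated molecules at ωB97M-V/def2-TZVP//B3LYP-D3(BJ)/def2-SVP in the gas phase goes with the more positive charge on C4 at the transition state, in the other two with the more negative: the two do not go one way together.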